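`COC[C@@H]1[NH:6][CH2:1]1`

N6-H1 to make, C1-H1 to break: take your pencil and find both in this reaction, `COC[C@@H]1[NH:6][CH2:1]1>>COC[C@@H]1[NH2+:6][CH-:1]1`. The steps classed with this one are steps that start from one molecule, taken from two public data sets and computed anew; they share one pattern of bonds with it: a hydrogen-nitrogen bond forms and a carbon-hydrogen bond breaks. Membership goes by the changing bonds and by which of them share an atom, not by what else the molecule bears; the largest member has 9 non-hydrogen atoms.

What are you looking at on the left? A three-membered ring of one nitrogen and two carbons, an aziridine, with no formal charge anywhere. N6 is the ring nitrogen, and it carries one hydrogen of its own. C1 is a ring methylene bonded directly to N6, and it carries two hydrogens, one of them H1. The third ring atom is a carbon with one hydrogen and a methoxymethyl group, drawn with a defined configuration; neither that carbon nor its side chain bears a label. Where does H1 start, and where does it end? It starts on C1 and ends on N6, the ring neighbour of C1, so the hydrogen crosses a single edge of the ring. C1-H1 breaks and N6-H1 forms in the same step. And what is new on the right? N6 now bears two hydrogens and a formal positive charge, and C1 bears one hydrogen and a formal negative charge.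

Geometries from B3LYP-D3(BJ)/def2-SVP; on them electronic energies in the gas phase, barriers from the minimum at the reactant end of the path. This step's barrier is 67.5 kcal/mol at B3LYP-D3(BJ)/def2-SVP and 66.8 kcal/mol at ωB97M-V/def2-TZVP: it moves by -0.7 kcal/mol. The 223 steps of its class computed alike show -0.8 kcal/mol in the median for that change, eight of ten between -2.2 kcal/mol and +1.9 kcal/mol: this step lies inside that span. Between B3LYP-D3(BJ)/def2-SVP and ωB97M-V/def2-TZVP the class moves by -0.8 kcal/mol in the median, less than the scatter around it: what counts on a next step of this class computed alike is the allowance, 2.7 kcal/mol around the barrier at B3LYP-D3(BJ)/def2-SVP with the median added: it held in eight of ten or more of these steps. If nothing is added, this step's barrier at B3LYP-D3(BJ)/def2-SVP is 0.7 kcal/mol off the one at ωB97M-V/def2-TZVP; adding the median gives 66.7 kcal/mol and leaves 0.1 kcal/mol: within the allowance. The 223 steps counted include this step.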